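Look first at what sits on the reacting atoms. In the azide `[N-:1]=[N+:3]=[N:2]c1ccc(Cl)cc1`, N2 carries the chlorophenyl ring and N1 is the bare end nitrogen. In the alkene `[CH2:6]=[C:8](C)[N+](=O)[O-]`, C8 carries a methyl group and a nitro group, while C6 is a plain methylene end. Two bonds form, N2-C6 and N1-C8, closing the five-membered ring of `C[C@@:8]1([N+](=O)[O-])[CH2:6][N:2](c2ccc(Cl)cc2)[N:3]=[N:1]1`. C6-C8 and N2-N3 each drop to a single bond.

The forecaster reasoned that the nitro group would leave the alkene short of electrons. It expected the azide to donate from N1 into the alkene's empty orbital, with the largest lobe on C6, but was probably mistaken about N1, as an azide's nucleophilic end is the substituted nitrogen, here N2. Having taken N1 as the donor, the forecaster wrongly judged that pairing N1 with C8 and N2 with C6, in fact the better orbital match, would be the poorer one. It thought that this would push the barrier up. The forecaster reasoned that turning two pi bonds into two single bonds should release energy, and that the quaternary carbon bearing nitro and methyl would temper the gain.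

Unless something else is named, an energy here is an electronic energy at ωB97M-V/def2-TZVP on geometries from B3LYP-D3(BJ)/def2-SVP in the gas phase, and a barrier is counted from the separated molecules. On that footing, the azide and the alkene face a barrier of 16.6 kcal/mol in electronic energy above the separated molecules at ωB97M-V/def2-TZVP//B3LYP-D3(BJ)/def2-SVP in the gas phase. The blind forecast of 22.0 kcal/mol for the barrier in electronic energy above the separated molecules at ωB97M-V/def2-TZVP//B3LYP-D3(BJ)/def2-SVP in the gas phase lies 5.4 kcal/mol over the calculated value. For the finished ring, the calculation has a reaction energy in electronic energy between the separate, relaxed molecules of the two sides at ωB97M-V/def2-TZVP//B3LYP-D3(BJ)/def2-SVP in the gas phase that comes to -29.6 kcal/mol. The blind forecast of -26.0 kcal/mol for the reaction energy in electronic energy between the separate, relaxed molecules of the two sides at ωB97M-V/def2-TZVP//B3LYP-D3(BJ)/def2-SVP in the gas phase lies 3.6 kcal/mol over the calculated value.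

Now back to the saddle point, and up the ladder of energy kinds. The first rung is a barrier of 17.6 kcal/mol in electronic energy with zero-point energy above the separated molecules at ωB97M-V/def2-TZVP//B3LYP-D3(BJ)/def2-SVP in the gas phase. The enthalpy of activation is the heat that must go in, at constant pressure, to take the separated molecules up to the saddle point. That rung comes out as a barrier of 17.2 kcal/mol in enthalpy above the separated molecules at ωB97M-V/def2-TZVP//B3LYP-D3(BJ)/def2-SVP in the gas phase. Free energy follows, with a barrier of 30.6 kcal/mol in free energy (harmonic, 1 atm) above the separated molecules at ωB97M-V/def2-TZVP//B3LYP-D3(BJ)/def2-SVP in the gas phase. Handling the low modes differently gives a barrier of 31.5 kcal/mol in free energy (low modes after Grimme, 1 atm) above the separated molecules at ωB97M-V/def2-TZVP//B3LYP-D3(BJ)/def2-SVP in the gas phase. With the standard state switched, the two treatments stand at a barrier of 28.7 kcal/mol in free energy (harmonic, 1 M) above the separated molecules at ωB97M-V/def2-TZVP//B3LYP-D3(BJ)/def2-SVP in the gas phase and a barrier of 29.6 kcal/mol in free energy (low modes after Grimme, 1 M) above the separated molecules at ωB97M-V/def2-TZVP//B3LYP-D3(BJ)/def2-SVP in the gas phase.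

Now keep the geometries and swap the method: the barrier in electronic energy above the separated molecules in the gas phase, always with the saddle point and the minima on both sides as optimised at B3LYP-D3(BJ)/def2-SVP, comes to 11.6 kcal/mol at B3LYP-D3(BJ)/def2-SVP, 10.2 kcal/mol at B3LYP-D3(BJ)/6-31G(d), 13.9 kcal/mol at M06-2X/6-31G(d), 16.1 kcal/mol at ωB97X-D/6-311+G(d,p) and 16.6 kcal/mol at ωB97M-V/def2-TZVP. Seen from the method that made the geometries, going from B3LYP-D3(BJ)/def2-SVP to B3LYP-D3(BJ)/6-31G(d)//B3LYP-D3(BJ)/def2-SVP, in electronic energy in the gas phase, lowers the barrier, counted from the separated molecules, by 1.4 kcal/mol. In the same way, going from B3LYP-D3(BJ)/def2-SVP to M06-2X/6-31G(d)//B3LYP-D3(BJ)/def2-SVP, in electronic energy in the gas phase, raises the barrier, counted from the separated molecules, by 2.3 kcal/mol, and going from B3LYP-D3(BJ)/def2-SVP to ωB97X-D/6-311+G(d,p)//B3LYP-D3(BJ)/def2-SVP, in electronic energy in the gas phase, raises the barrier, counted from the separated molecules, by 4.5 kcal/mol.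

Solvent comes last, one medium at a time: going from the gas phase to a conductor-like polarizable continuum model of acetonitrile at B3LYP-D3(BJ)/def2-SVP, in electronic energy, raises the barrier, counted from the separated molecules, by 1.3 kcal/mol, and going from the gas phase to the SMD (solvation model based on density) continuum model of acetonitrile at B3LYP-D3(BJ)/def2-SVP, in electronic energy, moves the barrier, counted from the separated molecules, by 0.0 kcal/mol, which counts as about the same. For the second medium, going from the gas phase to a conductor-like polarizable continuum model of toluene at B3LYP-D3(BJ)/def2-SVP, in electronic energy, moves the barrier, counted from the separated molecules, by 0.8 kcal/mol, which counts as about the same, and going from the gas phase to the SMD (solvation model based on density) continuum model of toluene at B3LYP-D3(BJ)/def2-SVP, in electronic energy, moves the barrier, counted from the separated molecules, by 0.2 kcal/mol, which counts as about the same.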